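`CO/[CH:2]=[CH:8]/[CH:3]=[O:1].c1ccc(S[CH:6]=[CH2:7])cc1`

The question is how high the barrier of this step stands, and how that number shifts with its starting point and with the level of theory.

Six atoms make up the ring in which the bonds change, namely O1, C3, C8, C2, C7 and C6 in the reaction `CO/[CH:2]=[CH:8]/[CH:3]=[O:1].c1ccc(S[CH:6]=[CH2:7])cc1>>CO[C@@H:2]1[CH:8]=[CH:3][O:1][C@H:6](Sc2ccccc2)[CH2:7]1`. As drawn, from left to right, this step is a hetero-Diels-Alder reaction of a heterodiene with an alkene. Four of the six atoms, O1, C3, C8 and C2, come from `CO/[CH:2]=[CH:8]/[CH:3]=[O:1]`, where C2 carries the methoxy group and C3 carries O1 as its carbonyl oxygen. The other two, C6 and C7, come from `[CH2:7]=[CH:6]Sc1ccccc1`, where C6 carries the phenylthio group and C7 is the methylene end. Two bonds form: C2-C7 and O1-C6. C8-C3 rises to a double bond. C2-C8 drops to a single bond, C3-O1 drops to a single bond and C7-C6 drops to a single bond. The transition state is endo, with the phenylthio group as the reference group.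

How high is the saddle point between these structures? From which minimum is that height counted? What happens to the number when the energy is evaluated differently on the same structures?

The setting, unless another is named: electronic energy, ωB97M-V/def2-TZVP//B3LYP-D3(BJ)/def2-SVP, the gas phase, with a barrier measured from the separated molecules. On that footing the calculation gives a barrier of 22.6 kcal/mol at ωB97M-V/def2-TZVP//B3LYP-D3(BJ)/def2-SVP in the gas phase, in electronic energy, above the separated molecules.

The minimum at the reactant end of the path is a starting point of its own. Counted from there, the same saddle point has a barrier of 26.9 kcal/mol at ωB97M-V/def2-TZVP//B3LYP-D3(BJ)/def2-SVP in the gas phase, in electronic energy, above the complex of the two partners. How far apart do the two zeros lie on the level used for the geometries? Counted from the complex of the two partners the barrier in electronic energy at B3LYP-D3(BJ)/def2-SVP in the gas phase is 7.7 kcal/mol higher than counted from the separated molecules. One caution: in a basis of this size each partner borrows the other's basis functions once the two are close, which lowers the complex and the transition state by a few kcal/mol against the separated molecules (basis-set superposition).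

Now the structures stay fixed, and only the method that evaluates their energies changes. Keeping the structures of the saddle point and of the minima on both sides as B3LYP-D3(BJ)/def2-SVP gave them, the barrier in electronic energy above the separated molecules in the gas phase is 15.4 kcal/mol at B3LYP-D3(BJ)/def2-SVP, 15.7 kcal/mol at B3LYP-D3(BJ)/6-31G(d), 18.9 kcal/mol at M06-2X/6-31G(d), 22.7 kcal/mol at ωB97X-D/6-311+G(d,p) and 22.6 kcal/mol at ωB97M-V/def2-TZVP. Taking the levels one at a time, with B3LYP-D3(BJ)/def2-SVP as the reference, B3LYP-D3(BJ)/6-31G(d)//B3LYP-D3(BJ)/def2-SVP moves the barrier, counted from the separated molecules, by no more than 0.3 kcal/mol, in electronic energy in the gas phase: the two values count as about the same. For the next one, with B3LYP-D3(BJ)/def2-SVP as the reference, M06-2X/6-31G(d)//B3LYP-D3(BJ)/def2-SVP gives a barrier, counted from the separated molecules, that is 3.5 kcal/mol higher, in electronic energy in the gas phase. Then, with B3LYP-D3(BJ)/def2-SVP as the reference, ωB97X-D/6-311+G(d,p)//B3LYP-D3(BJ)/def2-SVP gives a barrier, counted from the separated molecules, that is 7.3 kcal/mol higher, in electronic energy in the gas phase.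

Where does the step lead? It ends at `CO[C@@H:2]1[CH:8]=[CH:3][O:1][C@H:6](Sc2ccccc2)[CH2:7]1`, in which O1 is bound to C6 and C2 is bound to C7 in one ring of six atoms. The two end minima give a reaction energy of -12.7 kcal/mol at B3LYP-D3(BJ)/def2-SVP in the gas phase, in electronic energy, between the minima at the two ends of the path. The same minima give a reaction energy of -17.2 kcal/mol at ωB97M-V/def2-TZVP//B3LYP-D3(BJ)/def2-SVP in the gas phase, in electronic energy, between the minima at the two ends of the path.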